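`[H]/N=[CH:7]/[O:8]/[CH:1]=[NH+:2]\[C-:4](C)C`

Two bonds carry this rearrangement: C4-C7 forms and C7-O8 breaks. The starting structure is `[H]/N=[CH:7]/[O:8]/[CH:1]=[NH+:2]\[C-:4](C)C`, and what comes out is `[H]/N=[CH:7]/[C:4](C)(C)[NH:2][CH:1]=[O:8]`.

What do the drawn structures say? In the reactant C4 bears two methyl groups and a formal negative charge, and its neighbour N2 bears a formal positive charge. N2 is joined to C1, C1 to O8, and O8 to C7, the carbon of the imine group at the other end of the chain. So C4 and C7 are the two ends of a chain of five atoms. In the product C7 is attached to C4, O8 is left on C1 alone, and the formal charges are gone. The imine carbon has moved from oxygen to carbon.

Two further bonds of the chain take part. C1-N2, drawn as a double bond in the reactant, is a plain single bond in the product. C1-O8 rises to a double bond, which makes the end of the product a formyl group on N2.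

That leaves several things open. Does the migration pass through an intermediate? Where on the path does the transition state lie, and how high is it? Where do the atoms stand at the top, and where at the end?

One convention comes in at this place: by bond order is meant the Wiberg bond order in the IAO basis. For the energies, barriers are counted from the minimum at the reactant end of the path; unless something else is named they are given in electronic energy, in the gas phase, at B3LYP-D3(BJ)/def2-SVP.

The shape of the path comes up at once, and in the calculation the path runs in one stage.

Where is the top? The transition state lies at 27% of the stretch of the path in which the bonds change, and judged by how far the bond changes have come, the transition state is early.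

What is there to look at in the molecule at that place? The distance between C4 and C7, and the hold that O8 still has on C7. In the computed path, at 27% of the stretch of the path in which the bonds change the electronic energy at B3LYP-D3(BJ)/def2-SVP in the gas phase is 18.5 kcal/mol above the minimum at the reactant end of the path, with C4-C7 at 2.32 Å (bond order 0.26), C7-O8 at 1.48 Å (0.82).

How high is the climb? The saddle point stands for a barrier in electronic energy above the minimum at the reactant end of the path at B3LYP-D3(BJ)/def2-SVP in the gas phase that comes to 18.5 kcal/mol. A second energy on the same geometry yields a barrier in electronic energy above the minimum at the reactant end of the path at ωB97M-V/def2-TZVP//B3LYP-D3(BJ)/def2-SVP in the gas phase that comes to 17.8 kcal/mol.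

How do the two bonds share the stretch beyond the top? For the new bond, C4-C7 reaches half of its change at 44% of the stretch of the path in which the bonds change. For the bond to oxygen, C7-O8 reaches half of its change at 52% of that stretch.

What remains is the product end of the path. The things to look at there are again the contact between C4 and C7, the separation of C7 from O8, and the energy relative to the start: at 98% of the stretch of the path in which the bonds change the electronic energy at B3LYP-D3(BJ)/def2-SVP in the gas phase is 36.9 kcal/mol below the minimum at the reactant end of the path, with C4-C7 at 1.64 Å (bond order 0.92), C7-O8 at 2.15 Å (0.09).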